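`C/[N:5]=[N+:3](\C)[N-:2]C.c1csc([C:6]#[CH:1])c1>>C[N:5]1[N:3](C)[N:2](C)[C:6](c2cccs2)=[CH:1]1`

`C/[N:5]=[N+:3](\C)[N-:2]C.FC(F)(F)[C:6]#[CH:1]>>C[N:5]1[N:3](C)[N:2](C)[C:6](C(F)(F)F)=[CH:1]1`

The two reactions drawn here belong to one class: read from left to right, each is a 1,3-dipolar cycloaddition of an azimine to an alkyne.

The 2-thienyl member and the trifluoromethyl member start from the same azimine, a chain of three nitrogens, N5, N3 and N2, with a methyl group on each. N3 carries the formal positive charge and N2 the formal negative charge, and N5-N3 is drawn as a double bond. The partner in each member is a terminal alkyne: C1 carries a hydrogen, and C6 carries the substituent. The bond work is the same in both. N5 bonds to C1 and N2 bonds to C6, so two new bonds form and the two ends of the nitrogen chain are tied to the two alkyne carbons. N5-N3 drops to a single bond, and C1-C6, a triple bond in the alkyne, is a double bond in the product. No bond breaks as drawn. The one group that is changed stands directly on C6, an atom that gains a bond: in the 2-thienyl member it is a thiophene ring joined through the carbon next to sulfur, in the trifluoromethyl member a carbon with three fluorines. Each product is a neutral five-membered ring of N5, N3, N2, C6 and C1, with a methyl group on every nitrogen, a hydrogen on C1 and the changed group on C6.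

Two barriers that lie 1.0 kcal/mol or less apart count as too close to call; both members' barriers are counted from the separated molecules; no structure is optimised anew in the solvent model: the geometries are the gas-phase ones; electronic energy and the level B3LYP-D3(BJ)/def2-SVP apply to every barrier here.

For the 2-thienyl member the barrier in the gas phase is 18.6 kcal/mol, for the trifluoromethyl member it is 14.3 kcal/mol, a gap of 4.3 kcal/mol with the trifluoromethyl member as the lower.

The 2-thienyl member comes to a barrier of 17.9 kcal/mol in a conductor-like polarizable continuum model of acetonitrile, the trifluoromethyl member to one of 12.7 kcal/mol; the gap is 5.2 kcal/mol, and the lower barrier is the trifluoromethyl member's.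

Set against the gas phase, the conductor-like model of acetonitrile moves the 2-thienyl member's barrier by -0.7 kcal/mol and the trifluoromethyl member's by -1.6 kcal/mol; taken as the trifluoromethyl member's barrier less the 2-thienyl member's, the gap is -4.3 kcal/mol in the gas phase and -5.2 kcal/mol in the conductor-like model of acetonitrile, a move of 0.9 kcal/mol.

For the 354 pairs counted in this class, which 297 reactions make up, a gap moves by 1.1 kcal/mol in the median where a barrier moves by 3.7 kcal/mol (sizes alone), and by 2.1 kcal/mol or less in eight pairs of ten; 213 of the pairs have a gap that is called in the gas phase: in the conductor-like model of acetonitrile the order is kept in 173 of these, turned round in 2 and too close to call in 38; this pair is among those counted.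

As for a further pair of this class, the gap in the conductor-like model of acetonitrile is usually found within 2.1 kcal/mol of the gap in the gas phase; a single barrier is another matter: its median move, 3.7 kcal/mol, is at least twice the gap's, 1.1 kcal/mol; how true the continuum model is lies outside these numbers.

With 0.9 kcal/mol, the move of this pair's gap lies within the allowance of 2.1 kcal/mol; the order of the two holds, with the trifluoromethyl member the lower in the gas phase as in the conductor-like model of acetonitrile.

How often such an estimate holds was counted on some computed cases of the class; for further cases it may hold less often.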